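As drawn in `C[C:4](=O)[NH:3]C[C@@H:9](C)[O:5]O>>C[C:4](=O)[O:5]O.C[C@@H:9]1C[NH:3]1`, C4 is an amide carbon that bears a methyl group and a carbonyl oxygen alongside N3, and C9 is a stereocentre that bears a methyl group, a hydrogen and the peroxide oxygen O5. The class of this step gathers steps that start from one molecule, drawn from two public data sets and recomputed alike, in each of which, as here, a carbon-nitrogen bond forms, a carbon-oxygen bond forms, a carbon-nitrogen bond breaks and a carbon-oxygen bond breaks. Membership goes by the changing bonds and by which of them share an atom, not by what else the molecule bears; the largest member has 10 non-hydrogen atoms. The reactant `C[C:4](=O)[NH:3]C[C@@H:9](C)[O:5]O` is one open-chain molecule, an acetamide whose nitrogen N3 bears a hydrogen and a methylene carbon. That methylene carbon is the single atom between N3 and C9. O5 is the inner oxygen of a hydroperoxide group, and the outer oxygen carries a hydrogen. Two bonds break, the amide bond N3-C4 and the carbon-oxygen bond C9-O5. Two bonds form, C9-N3 and C4-O5. At the saddle point, C9, N3, C4 and O5 make up a ring of four atoms. One molecule gives two. The first product, `C[C:4](=O)[O:5]O`, is peracetic acid, in which C4 now bears O5 in place of nitrogen. The second, `C[C@@H:9]1C[NH:3]1`, is an aziridine, a ring of three atoms in which the new bond joins N3 to C9, and N3 bears a hydrogen and the two ring carbons. Counted from the minimum at the reactant end of the path: electronic energies, gas phase, geometries from B3LYP-D3(BJ)/def2-SVP throughout. At B3LYP/def2-SVP this step's barrier is 86.6 kcal/mol, at B3LYP-D3(BJ)/def2-SVP 85.8 kcal/mol: a move by -0.8 kcal/mol. In its class, 107 steps computed alike, the same change comes to -0.2 kcal/mol in the median and to between -0.8 kcal/mol and +0.3 kcal/mol in eight of ten: this step lies at the lower edge of that span. A small median move, -0.2 kcal/mol: the allowance is what to mind; what carries over to a next step computed alike is the barrier at B3LYP/def2-SVP plus the class's median, with an allowance of 0.6 kcal/mol, as an estimate of the barrier at B3LYP-D3(BJ)/def2-SVP: eight of ten or more of the counted steps lay inside. Left as it stands, this step's 86.6 kcal/mol at B3LYP/def2-SVP lies 0.8 kcal/mol from its barrier at B3LYP-D3(BJ)/def2-SVP; the class's median added gives a sum of 86.4 kcal/mol, 0.6 kcal/mol away: within the allowance. This step belongs to the 107 steps counted.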